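`CC(=O)c1ccc([C:9]2=[C:8](Cl)[C:1](=[O:6])[C:2](=[O:10])[O:5]2)cc1`

What happens to the barrier for losing carbon monoxide from this five-membered ring when the group on C9 changes?

Only one thing changes: C9 carries the 4-acetylphenyl group in `CC(=O)c1ccc([C:9]2=[C:8](Cl)[C:1](=[O:6])[C:2](=[O:10])[O:5]2)cc1` and a chlorine in `[O:10]=[C:2]1[O:5][C:9](Cl)=[C:8](Cl)[C:1]1=[O:6]`, and the rest of the ring is identical. The group stands directly on a reacting atom. O5-C2 and C2-C1 break, and C2 leaves with O10 as `[C-]#[O+]`. In the same step, O5-C9 rises to a double bond, C8-C9 drops to a single bond, and C1-C8 rises to a double bond. An open chain stays behind, `CC(=O)c1ccc(C(=O)C(Cl)=C=O)cc1` in one case and `O=C=C(Cl)C(=O)Cl` in the other.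

That leaves several questions. How high is the barrier with each group? At the saddle point, how long are the breaking bonds, and which has come further? How evenly do they change, and where does the step end?

For the energies, note that unless something else is named, an energy here is an electronic energy at ωB97M-V/def2-TZVP on geometries from B3LYP-D3(BJ)/def2-SVP in the gas phase, and a barrier is counted from the reactant at its lowest located minimum. In the calculation, from the 4-acetylphenyl member to the chloro member the barrier in electronic energy above the reactant at its lowest located minimum at ωB97M-V/def2-TZVP//B3LYP-D3(BJ)/def2-SVP in the gas phase goes down by 10.2 kcal/mol, from 32.6 kcal/mol to 22.4 kcal/mol.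

Now look at each saddle point. O5 is the ring oxygen on C9, and the bond to ask about now is O5-C2. The two optimised structures have O5-C2 at 2.17 Å at the transition state of the 4-acetylphenyl member and O5-C2 at 2.20 Å at the transition state of the chloro member. Then comes the other breaking bond, on the far side of C2: C2-C1 at the transition state of the 4-acetylphenyl member, 2.15 Å, is longer than that bond at the transition state of the chloro member, 1.99 Å.

Which of the two has come further in each member? For this question, the bond orders are of Wiberg's kind, in the IAO basis, at B3LYP-D3(BJ)/def2-SVP. Here at the transition state of the 4-acetylphenyl member, O5-C2 is further along than C2-C1, and at the transition state of the chloro member, O5-C2 is further along than C2-C1.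

How far have the two come on average? Here the mean share of their change in bond order that the two breaking bonds have made at the transition state of the chloro member, 68%, is smaller than that at the transition state of the 4-acetylphenyl member, 74%. And how evenly do they change? Computed for both saddle points, the synchronicity at the transition state of the chloro member, 0.78, is smaller than that at the transition state of the 4-acetylphenyl member, 0.89. Where do these saddle points lie along the path? On that point, the transition state is late in both members.

Next, where does the step end, with the ring opened and the small molecule gone? At the far end of the path, the reaction energy in electronic energy between the separate, relaxed molecules of the two sides at ωB97M-V/def2-TZVP//B3LYP-D3(BJ)/def2-SVP in the gas phase for the 4-acetylphenyl member, 20.1 kcal/mol, is higher than that for the chloro member, 6.9 kcal/mol.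

With the method behind the geometries alone, the barrier in electronic energy above the reactant at its lowest located minimum at B3LYP-D3(BJ)/def2-SVP in the gas phase for the 4-acetylphenyl member, 35.0 kcal/mol, is higher than that for the chloro member, 21.6 kcal/mol.

Does the C2-C1 distance at the transition state go with the barrier in this pair?

In this pair the lower barrier in electronic energy above the reactant at its lowest located minimum at ωB97M-V/def2-TZVP//B3LYP-D3(BJ)/def2-SVP in the gas phase goes with the shorter C2-C1 distance at the transition state.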